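I start with the drawing: `O=C[C:1]#[N+:3][S-:8].COC(=O)[C:5]#[C:6]c1ccccc1>>COC(=O)[c:5]1[c:1](C=O)[n:3][s:8][c:6]1-c1ccccc1`. The left partner is a short chain of three atoms, C1, N3 and S8, with a triple bond from C1 to N3 and a single bond from N3 to S8. N3 carries a formal plus charge and S8 a formal minus charge. The one substituent on this chain is a formyl group on C1, so the aldehyde carbon is bonded straight to a reacting atom. S8 carries nothing else.

The other partner is an alkyne with two different ends. C5 bears the methyl ester group through its carbonyl carbon, and C6 bears the phenyl ring. Neither alkyne carbon has a hydrogen.

On the right, the two partners are joined in one ring of five atoms: three carbons, one nitrogen and one sulfur. Reading round it gives C5, C1, N3, S8, C6 and back to C5. So two bonds form, C1-C5 and S8-C6, and each end of the three-atom chain is tied to one end of the alkyne. The nitrogen-sulfur bond stays in place as a ring bond, and each of the two triple bonds on the left is a ring bond on the right. The formyl group, the ester group and the phenyl ring come through untouched, and they stand on three neighbouring ring carbons: formyl on C1, ester on C5, phenyl on C6. The pairing matters to anyone making this compound: the ester-bearing carbon C5 is bonded to C1, and the phenyl-bearing carbon C6 is bonded to S8. Swapping the ends of the alkyne gives the isomer with ester and phenyl exchanged, which is a different compound and not the step drawn here.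

Each number in a solvent rests on single points at the gas-phase geometries, in electronic energy at B3LYP-D3(BJ)/def2-SVP, and is set against the gas phase; the barrier is counted from the complex of the two partners; up to 0.5 kcal/mol counts as about the same. For this pair the calculation finds a barrier of 11.6 kcal/mol in the gas phase. With the conductor-like model, acetonitrile lowers the barrier by 0.2 kcal/mol; toluene lowers it by 0.1 kcal/mol: both count as about the same as in the gas phase. With SMD, acetonitrile raises the barrier by 0.4 kcal/mol; toluene raises it by 0.8 kcal/mol: the first counts as about the same as in the gas phase. For toluene SMD leaves the barrier 0.9 kcal/mol above the conductor-like model's, the larger of the two gaps between the models. Charges are IAO charges. The labelled atoms are the nitrile carbon C1, the nitrogen N3 and the sulfur S8 of the formyl-bearing partner and the alkyne carbons C5 and C6 of the other partner; C1-C5 and S8-C6 form at them, and C1-N3 and C5-C6 are triple bonds on the left and ring bonds on the right. The labelled atoms bear 0.14 e more charge, whatever its sign, at the transition state than at the reactant end of the path. Of every 100 steps computed alike whose labelled atoms bear over 0.10 e more charge, signs aside, at the transition state, acetonitrile in the conductor-like model lowers the barrier in 64, leaves it about the same in 20 and raises it in 16: this step is one of the 20 with about the same barrier; in SMD acetonitrile leaves this step's barrier about the same.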